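I start with what sits on the atoms that must react. In `[CH:8]#[N+:3][CH2-:1]` the chain runs C8, N3, C1. C8 carries one hydrogen and is triply bonded to N3. N3 has the formal positive charge. C1 is a methylene end with the formal negative charge. This partner offers two carbon ends with a nitrogen between them. Now `CS(=O)(=O)[C:9](C)=[CH2:7]`. Its double bond joins C9 to C7. C7 is a bare methylene end, with two hydrogens and nothing else. C9 carries a methyl group and the methylsulfonyl group, and it has no hydrogen at all.

Two carbon ends meet two carbon ends, and I count two ways to pair them. Path 1 is `[CH:8]#[N+:3][CH2-:1].CS(=O)(=O)[C:9](C)=[CH2:7]>>CS(=O)(=O)[C@:9]1(C)[CH2:1][N:3]=[CH:8][CH2:7]1`. There C8-C7 forms and C1-C9 forms. Path 2 is `[CH:8]#[N+:3][CH2-:1].CS(=O)(=O)[C:9](C)=[CH2:7]>>CS(=O)(=O)[C@@:9]1(C)[CH:8]=[N:3][CH2:1][CH2:7]1`. There C8-C9 forms and C1-C7 forms. On both paths C7-C9 drops to a single bond. The methyl group and the sulfonyl group simply ride along on C9. Each product is a five-membered ring with one carbon-nitrogen double bond in it. I fix on the one difference between the two rings. On path 1 the carbon with the sulfonyl group ends up bonded to the methylene carbon C1. On path 2 it ends up bonded to C8, a carbon of that double bond.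

What would one foresee from the drawings alone? The forecaster reasoned that C1 was the nucleophilic end of the dipole, which is probably a mistake, as the usual picture of this nitrile ylide puts that end at C8. It reasoned that C7 should take up a nucleophile, since negative charge would then land on C9 beside the sulfonyl group. The forecaster thought that slender C8 could reach C9 with ease. On path 1 the forecaster expected a mismatch. C1 would have to bond to the carbon already holding two groups, and, with C1 taken as the nucleophile, the charge would sit on the terminal carbon with no group to stabilize it. The forecaster expected that path 2 would have the lower barrier.

Unless something else is named, an energy here is an electronic energy at ωB97M-V/def2-TZVP on geometries from B3LYP-D3(BJ)/def2-SVP in the gas phase, and a barrier is counted from the separated molecules. The blind forecast that path 2 would have the lower barrier does not hold: the barrier in electronic energy above the separated molecules at ωB97M-V/def2-TZVP//B3LYP-D3(BJ)/def2-SVP in the gas phase on path 1, -0.3 kcal/mol, and that on path 2, 0.7 kcal/mol, are about the same.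

I go to the saddle points themselves. Each one poses the same two questions for me: how long are the two new bonds, and how far along the way to the product have they come? By bond order is meant the Wiberg bond order in the IAO basis, at B3LYP-D3(BJ)/def2-SVP.

I take path 1 and look at its two new bonds. C1-C9 at the transition state of path 1, 2.66 Å, is longer than C8-C7, 2.31 Å. Now the progress of each. C8-C7 has covered 26% of the way to its product bond order at the transition state of path 1, and C1-C9 has covered 17% of the way to its product bond order.

Then path 2, with the same two questions. C8-C9 at the transition state of path 2, 2.44 Å, is shorter than C1-C7, 2.48 Å. C8-C9 has covered 20% of the way to its product bond order at the transition state of path 2, and C1-C7 has covered 24% of the way to its product bond order. C1-C7 and C8-C9 are about equally far along at the transition state of path 2.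

I note one thing for both saddle points: the transition state is early in both paths.

Now I set the two heights against each other. The barrier in electronic energy above the separated molecules at ωB97M-V/def2-TZVP//B3LYP-D3(BJ)/def2-SVP in the gas phase of path 2 and that of path 1 lie 1.0 kcal/mol apart, which counts as about the same. Path 1 and path 2 lie too close to name a winner.

The two rings come next. The reaction energy in electronic energy between the separate, relaxed molecules of the two sides at ωB97M-V/def2-TZVP//B3LYP-D3(BJ)/def2-SVP in the gas phase on path 1, -78.4 kcal/mol, and that on path 2, -77.6 kcal/mol, are about the same.

One pair of barriers is left. The barrier in electronic energy above the separated molecules at B3LYP-D3(BJ)/def2-SVP in the gas phase on path 1, -5.1 kcal/mol, is lower than that on path 2, -3.9 kcal/mol.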